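The bonds to be made and broken in `c12nc(C)ccc2[nH]c(N([C:5](=[O:6])[O:8][C:7](C)([CH3:3])C)[C@H](C)c2cc(Cl)ccc2)n1>>[OH:6][C:5](N([C@H](C)c1cccc(c1)Cl)c1nc2nc(C)ccc2[nH]1)=[O:8].C[C:7](C)=[CH2:3]` are three: O6-H3 forms, and O8-C7 and C3-H3 break. The drawing shows a loss of isobutene from a tert-butyl carbamate. In the same step C5-O6 falls to a single bond, C5-O8 turns into a double bond and C7-C3 becomes double.

Consider the neighbours of the reacting atoms. C5 is the carbonyl carbon of the carbamate, and it carries O6, O8 and a nitrogen. That nitrogen also bears a stereogenic carbon with a methyl group and a chlorophenyl ring, and it is joined to the carbon of a fused bicyclic system that stands between two ring nitrogens. C7 carries O8, C3 and two other methyl groups. C3 is itself a methyl carbon, and H3 is one of its hydrogens. The atoms linking O6 to H3 are C5, O8, C7 and C3.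

The structures as drawn leave several questions open. How far has O8-C7 stretched at the saddle point? Where does H3 stand between C3 and O6? Do the bonds around C5 show the carbonyl shifted from O6 towards O8?

The reactant has O8-C7 measuring 1.47 Å at the reactant end of the path and C3-H3 measuring 1.09 Å at the path's start. The transition state shows 1.42 Å for O6-H3 and 2.30 Å for O8-C7 and 1.25 Å for C3-H3. In the product that keeps the ring system, the calculation shows O6-H3 at 0.98 Å at the product end of the path.

In this discussion, GFN2-xTB gave the Wiberg bond orders. Among the bonds that form and break, the saddle point has O6-H3 with a bond order of 0.27 at the saddle, O8-C7 with a bond order of 0.14 and C3-H3 with a bond order of 0.54. The three bonds whose drawn multiplicity changes appear as C5-O6 with a bond order of 1.31, C5-O8 with a bond order of 1.49 and C7-C3 with a bond order of 1.38.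

How high does the saddle point lie, and where does the step end? The origin of structures and energies is the neural network potential OrbMol v2. The potential imitates ωB97M-V with def2-TZVPD. Every electronic energy holds a correction from a small network trained on similar steps at the potential's target DFT level. From here on, gas-phase free energy (low modes after Grimme, 1 atm and 298 K) is meant, counted from the minimum at the start of the path. For this step the calculation arrives at a barrier of 33.7 kcal/mol. The balance of the step is a reaction energy of 12.7 kcal/mol between the two end minima, where the products lie together as one complex. The barrier belongs to one initial conformer. Not drawn is a hydrogen bond at all three points, from a hydrogen on nitrogen to O6. The correction enters the electronic energy only, and the thermal terms are the potential's own.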